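The bonds to be made and broken are read from the reaction as drawn, `Br[C:8]#[N+:7][O-:9].N#CC[N:2]=[CH2:5]>>N#CC[N:2]1[C:8](Br)=[N:7][O:9][CH2:5]1`. Two new bonds are needed, C8-N2 and O9-C5, and every atom of both reactants stays in the product. The step drawn here, read from left to right, is a 1,3-dipolar cycloaddition of a nitrile oxide to an imine.

The nitrile oxide `Br[C:8]#[N+:7][O-:9]` has its reacting atoms in the chain C8, N7, O9. C8 is joined to N7 by a triple bond and carries bromine as its one substituent. N7 bears the formal positive charge, and O9, bonded to N7 alone, bears the formal negative charge. The imine `N#CC[N:2]=[CH2:5]` offers the double bond N2-C5. C5 is a methylene end with two hydrogens and no other group. N2 carries a cyanomethyl group: a methylene carbon links N2 to the cyano group, and that cyano group takes no part in the bonds that change.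

Each new bond joins an atom of one partner to an atom of the other. C8, the carbon that bears bromine, bonds to N2, and O9 bonds to C5. The two ends of the chain in the nitrile oxide are thereby tied to the two atoms of the imine double bond. In the same step, C8-N7 drops to a double bond and N2-C5 drops to a single bond. At the saddle point the reacting atoms form a ring of five atoms.

The product `N#CC[N:2]1[C:8](Br)=[N:7][O:9][CH2:5]1` contains a five-membered ring, which runs from N2 through C8, N7, O9 and C5 and back to N2. In this ring C8 carries the bromine and is doubly bonded to N7. C5 is a ring methylene between O9 and N2. N2 keeps the cyanomethyl group and is now a ring nitrogen bonded to three carbons. The formal charges of the nitrile oxide are gone from the drawing, and no atom of the product carries one.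

A bond's progress is the share made of its change in Wiberg bond order from end to end of the path; the energies, electronic, in the gas phase, at B3LYP-D3(BJ)/def2-SVP, count from the complex of the two partners. 12.0 kcal/mol up to the saddle point, -38.7 kcal/mol from end to end of the path. The saddle point has C8-N2 at 2.08 Å (bond order 0.30) and O9-C5 at 2.35 Å (bond order 0.20). On the mean the two forming bonds have come 24% of their way at the saddle point; the 35 steps of its class computed alike show a median of 24%, eight of ten between 20% and 27%: this step lies inside that span. Halved at the median of their reaction energies, -33.2 kcal/mol, these steps show a median of 23% at the saddle points of the more downhill half and of 25% in the other half: in this class the bonds have come less far at the saddle points of the more downhill steps; this step is of the more downhill half. Three classes, computed alike and ordered by their median reaction energies, each with that median and, behind it, the median of how far the bonds have come at its saddle points: a 1,3-dipolar cycloaddition of an azimine to an alkyne, 359 steps: -50.3 kcal/mol, 30%; this step's class, 35 steps: -33.2 kcal/mol, 24%; a cheletropic loss of carbon monoxide from a cyclic ketone to a diene, 386 steps: +28.9 kcal/mol, 58%. Within 4 points of the median of this step's class: there lie eight of ten or more of its steps, and so much a next step of the class has to allow for; less far the more downhill that next step is.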